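`C/[C:4](=[CH:8]/O)[C:7](C)(N)[CH:5]=O`

Student: How does the formyl group get from C7 to C8 in this molecule, and how high is the climb?

Tutor: Start with what is drawn. The reactant is `C/[C:4](=[CH:8]/O)[C:7](C)(N)[CH:5]=O`. C7 carries four different things: a methyl group, an amino group, the formyl carbon C5 and the alkene carbon C4. C4 bears a methyl group of its own and is doubly bonded to C8, which holds a hydroxyl group and one hydrogen. The product is `C/[C:4]([CH:8](O)[CH:5]=O)=[C:7](/C)N`. There C5 sits on C8, which keeps its hydroxyl group and now has four single bonds, while the double bond lies between C4 and C7, next to the amino group. Reading the two drawings side by side, C7-C5 breaks and C5-C8 forms. C7-C4 rises to a double bond, and C4-C8 drops to a single bond. At the transition state the reacting atoms C5, C7, C4 and C8 make a ring of four atoms.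

What would one expect from the structures alone? The forecaster reasoned that a shift of a carbon group across three carbons should be costly, since the migrating carbon could not bond well to both ends at once. It reasoned that the amino nitrogen on C7 could support C7 as the old bond stretches, and that the hydroxyl oxygen could push electron density toward C8. The forecaster thought that the carbonyl group on C5 would take up negative charge during the transfer, so the cost should be softened. It still expected C5 to give up its old bond before reaching C8, so the breaking would run ahead of the making. The forecaster pictured one passage over one transition state, which it expected to lie midway between the two ends.

Now walk the path. Two conventions come in here: barriers are counted from the minimum at the reactant end of the path; unless something else is named they are given in electronic energy, in the gas phase, at B3LYP-D3(BJ)/def2-SVP; and by bond order is meant the Wiberg bond order in the IAO basis, by charge the IAO charge.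

Look at where C5 stands relative to its two partners near the start of the stretch: 1% into the stretch of the path in which the bonds change, the electronic energy at B3LYP-D3(BJ)/def2-SVP in the gas phase stands at 18.0 kcal/mol above the minimum at the reactant end of the path; C5-C8 is 2.48 Å long (bond order 0.09), C7-C5 is 1.55 Å long (0.91).

At the top, the path shows a barrier of 55.2 kcal/mol in electronic energy above the minimum at the reactant end of the path at B3LYP-D3(BJ)/def2-SVP in the gas phase. The second level, on the same geometry, gives a barrier of 55.9 kcal/mol in electronic energy above the minimum at the reactant end of the path at ωB97M-V/def2-TZVP//B3LYP-D3(BJ)/def2-SVP in the gas phase. On the height, the blind forecast of 31.0 kcal/mol for the barrier in electronic energy above the minimum at the reactant end of the path at B3LYP-D3(BJ)/def2-SVP in the gas phase lies 24.2 kcal/mol under the calculated value.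

Where does this top lie? The blind forecast that the transition state would be central holds: judged by how far the bond changes have come, the transition state is central.

Next, look at the same two distances from C5 near the product end: 98% into the stretch of the path in which the bonds change, the electronic energy at B3LYP-D3(BJ)/def2-SVP in the gas phase stands at 17.7 kcal/mol above the minimum at the reactant end of the path; C5-C8 is 1.54 Å long (bond order 0.93), C7-C5 is 2.47 Å long (0.08).

As to the number of stages, the blind forecast that the path would run in one stage holds: the path runs in one stage.

That leaves the sequence of the two bonds. In the calculation C7-C5 is half changed at 46% of the stretch of the path in which the bonds change, and C5-C8 is half changed at 54% of that stretch. The blind forecast that C7-C5 would change before C5-C8 along the path has the numbers leaning its way: they put C7-C5 ahead, though not by enough on every measure for a firm call.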